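The bonds to be made and broken are read from `C[S@@:7](=[O:4])[CH2:1][CH2:3]C=O>>C[S:7][OH:4].O=C[CH:3]=[CH2:1]`: H3-O4 forms, while H3-C3 and C1-S7 break. The step drawn here, read from left to right, is a sulfoxide syn elimination. The reactant `C[S@@:7](=[O:4])[CH2:1][CH2:3]C=O` is a three-carbon aldehyde with a methylsulfinyl group at its end: S7 is a stereocentre as drawn, bearing a methyl group, O4 and the methylene carbon C1. C1 is bonded to C3, a methylene carbon that holds H3 and the formyl group. H3 passes from C3 to O4, S7-O4 drops to a single bond, and C3-C1 rises to a double bond. The product `C[S:7][OH:4]` has S7 bonded to the methyl group and to O4, now a hydroxyl oxygen; `[CH2:1]=[CH:3]C=O` is propenal, with the formyl group on C3. At the saddle point the formyl group is s-cis to the forming C3-C1 double bond. The barriers told here are electronic energies, all at B3LYP-D3(BJ)/def2-SVP; the zero of every barrier is the reactant at its lowest located minimum; every structure stays as optimised in the gas phase; a solvent model changes the energy alone. The barrier of this step is 13.7 kcal/mol in the gas phase, 15.5 kcal/mol in a conductor-like polarizable continuum model of acetonitrile; the shift with the change of medium is +1.8 kcal/mol. Among the steps counted for the class, 106 in all, the same change of medium shifts the barrier by +2.0 kcal/mol in the median, and by +0.8 kcal/mol to +3.0 kcal/mol in eight of ten; this step, itself counted, lies within that span. Where a further step of this class comes in, the estimate of the barrier in the conductor-like model of acetonitrile is the value in the gas phase plus 2.0 kcal/mol; that estimate has a margin of 1.2 kcal/mol, the span's greatest distance from the median; the margin is as wide as the shift scatters in the class and says nothing of a model's accuracy; the margin of this class is larger than half of its median shift (1.2 kcal/mol against 2.0 kcal/mol): in eight of ten counted steps the barrier shifts the same way, by +0.8 kcal/mol at one end and +3.0 kcal/mol at the other. Worked through for this step, 13.7 kcal/mol plus 2.0 kcal/mol equals 15.7 kcal/mol; the barrier computed in the conductor-like model of acetonitrile is 15.5 kcal/mol; the gap, 0.2 kcal/mol, lies inside the margin; with nothing added the gap would be 1.8 kcal/mol. Oxidised sulfur needs a larger basis than def2-SVP. B3LYP-D3(BJ)/def2-SVP puts this step's gas-phase barrier too low: on the same geometries ωB97M-V/def2-TZVP gives 22.2 kcal/mol.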